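Start with what the forecaster could see, and what it could not. It had the drawn reactant `C[C@@H:6]([CH2:5][OH:1])NC=O`, the two products `C=C(C)N[CH+][O-]` and `O`, the list of bonds that change, and the method. It had no energy, no length and no bond order from any calculation.

What do the drawings alone tell you? O1 is the hydroxyl oxygen on the methylene carbon C5. The neighbouring carbon C6 carries H6, a methyl group and the formamide nitrogen. C5-O1 breaks, C6-H6 breaks, and O1-H6 forms, so water leaves. The reacting atoms O1, C5, C6 and H6 close a ring of four atoms at the transition state.

How did the forecaster get from there to a barrier? The forecaster reasoned that a ring this small would force the hydrogen across an awkward geometry. It thought that a neutral hydroxyl group should be a poor leaving group, and that the lack of any outside acid or base should make the step costly. The forecaster judged that the methyl group and the nitrogen on C6 would loosen H6 somewhat. It reasoned that positive character building on the primary carbon C5 would get no direct help from the nitrogen, so it expected only a slight relief against a plain alcohol dehydration.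

And the look of the saddle point? The forecaster assumed that the carbon-oxygen bond would have to be largely broken before the hydrogen is handed over. It therefore expected a late transition state, and it pictured H6 roughly midway between C6 and O1.

Now to the calculation, bond by bond. Look at the new bond to oxygen, where the optimised saddle point has O1-H6 at 1.11 Å at the transition state. On that distance, the forecast of 1.30 Å for O1-H6 is 0.19 Å longer than the calculated value. What about the bond that H6 is leaving? It starts with C6-H6 at 1.11 Å at the reactant end of the path, and the saddle point shows C6-H6 at 1.71 Å at the transition state. The forecast of 1.35 Å for C6-H6 is 0.36 Å shorter than the calculated value. The carbon-oxygen bond goes from C5-O1 at 1.39 Å at the reactant end of the path to C5-O1 at 1.53 Å at the transition state.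

How far has each bond come? A word on bookkeeping before you read on: charges are IAO charges and bond orders are Wiberg bond orders in the IAO basis, at B3LYP-D3(BJ)/def2-SVP. In those terms, C6-H6 has made 68% of its change in bond order at the transition state, and O1-H6 has made 61% of its change in bond order. For the leaving group, C5-O1 has made 21% of its change in bond order. As for the sequence, along the path C6-H6 changes before C5-O1, and along the path C5-O1 lags behind O1-H6. So the forecaster's guess that the carbon-oxygen bond would be largely broken before the hydrogen is handed over does not hold. On average the three forming and breaking bonds stand at 50% of their change in bond order at the transition state. Where that places the saddle point on the path: the blind forecast that the transition state would be late does not hold: the transition state is central.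

You can check the motion at the top as well. The structure has a single imaginary frequency of 1136i cm-1, and of the stretching of the three forming and breaking bonds in the imaginary mode, C6-H6 makes up 65%.

That leaves the height. The convention is this: energies are given in electronic energy at ωB97M-V/def2-TZVP//B3LYP-D3(BJ)/def2-SVP in the gas phase, unless something else is named, and a barrier is counted from the minimum at the reactant end of the path. How high is the climb? The calculation gives a barrier in electronic energy above the minimum at the reactant end of the path at ωB97M-V/def2-TZVP//B3LYP-D3(BJ)/def2-SVP in the gas phase that comes to 67.4 kcal/mol. Against that number, the blind forecast of 65.0 kcal/mol for the barrier in electronic energy above the minimum at the reactant end of the path at ωB97M-V/def2-TZVP//B3LYP-D3(BJ)/def2-SVP in the gas phase lies 2.4 kcal/mol under the calculated value.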